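Look with me at this step, with the substrate and the phthalimide oxyl on the left: `[C@H:3](CCCO)(O)CCn1ccc(=O)[nH]c1=O.c1cccc2c1C(=O)[N:2](C2=O)[O:4]>>c1c(=O)[nH]c(=O)n(c1)CC[C:3](CCCO)O.[OH:4][N:2]1C(=O)c2ccccc2C1=O`. The forecaster thought of the hydroxyl group on C3: its lone pair should stabilise the developing radical and weaken C3-H3. The forecaster saw the structures, the changing bonds, the method and what was asked, but no number.

What about the oxyl? The forecaster reasoned that the two acyl groups would draw electron density from N2. That should make the oxyl electrophilic and match it in polarity to an electron-rich H3.

Now, how would you weigh the bond made against the bond lost? The forecaster expected H3-O4 to be a little weaker than the activated C3-H3, and it reasoned that the step would be slightly endergonic. It reasoned that the transition state would lie a little towards the products. It expected a stretched C3-H3 and an H3-O4 a little shorter than that, because oxygen-hydrogen bonds should be intrinsically shorter and the transfer somewhat late.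

And the barrier? The forecaster reasoned that loss of the stretching zero-point energy in the transition state would lower it, and it thought that stiffer soft modes between the partners would raise it by a similar amount. It reasoned that no large entropy penalty would apply, because the barrier would be counted from the assembled partners. The forecaster concluded with a single figure for the free energy barrier.

This is a hydrogen atom transfer to the phthalimide N-oxyl radical.

The computed structures open with a C3-H3 distance of 1.10 Å at the start of the path and an N2-O4 distance of 1.25 Å at the start of the path. How far has C3-H3 stretched at the saddle point? The optimised structure shows C3-H3 at 1.27 Å at the saddle point. The guess of 1.28 Å for C3-H3 is 0.01 Å longer than the calculated value. And H3-O4? Here the optimised geometry shows H3-O4 measuring 1.30 Å at the saddle. The guess of 1.23 Å for H3-O4 is 0.07 Å shorter than the calculated value. Beside these stands an N2-O4 distance of 1.32 Å at the saddle. You then find N2-O4 measuring 1.37 Å in the path's last minimum and an H3-O4 distance of 0.99 Å at the path's end.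

Now for the energies. Both geometries and energies were taken from the neural network potential OrbMol v2. The potential aims to copy ωB97M-V with def2-TZVPD. A small network taught on like steps at the potential's target DFT level adjusted the electronic energies and left the geometries unchanged. Counting starts at the two partners' complex, with gas-phase free energy (low modes treated after Grimme, at 298 K and 1 atm). The calculation arrives at a reaction energy that comes to 5.9 kcal/mol between the two end minima, where the products lie together as one complex. How high does the barrier come out? The step comes with a barrier of 16.6 kcal/mol. The blind forecast of 11.0 kcal/mol for the barrier lies 5.6 kcal/mol under the calculated value. The barrier starts from one arrangement and conformer of the partners, and a lower one is not ruled out. A hydrogen bond that is not drawn joins a hydroxyl hydrogen that stays on its atom to a carbonyl oxygen (two bonds from N2) at all three points. Thermal terms come from the potential without the correction.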